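Read from the drawn structures, the reactant `C[O:3][C:8](=O)[C:5](C)(O)[NH:4]O` carries a methyl ester whose carbonyl carbon is C8 and whose methoxy oxygen is O3. C8 is bonded to the neighbouring carbon C5, which bears a methyl group, a hydroxyl group and the nitrogen N4. N4 has one hydrogen and a hydroxyl group of its own. In the product `C[O:3][C:5](C)(O)[C:8](=O)[NH:4]O` the two substituents have changed places: the methoxy oxygen sits on C5 and the nitrogen sits on the carbonyl carbon. The carbon-carbon bond that joins C5 and C8 is drawn alike on both sides.

Four bonds therefore change. N4-C8 forms and C5-O3 forms. C8-O3 breaks and C5-N4 breaks. The four reacting atoms make up a ring of four atoms at the transition state, and no other atom takes part in the exchange as drawn.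

What would one expect from the structures alone? The forecaster reasoned that an exchange which makes two bonds and breaks two others within a four-membered array should carry a high barrier. It reasoned that the lone pair on nitrogen would help, since N4 could begin to attack the carbonyl carbon early. It thought that the hydroxyl group on C5 could stabilise positive character developing there. The forecaster concluded that the nitrogen attack should run ahead of the oxygen transfer, so that the ester carbon-oxygen bond would be loosened further than the new carbon-oxygen bond would be made. The forecaster pictured an unsymmetrical saddle point, with the old bond to O3 expected to be clearly stretched and the new one expected to be long.

The geometry of the saddle point comes next. The calculation gives lengths of 1.50 Å for N4-C8 and 2.24 Å for C5-O3 and 1.52 Å for C8-O3 and 2.37 Å for C5-N4 at the transition state. For O3 in particular, C8-O3 at the transition state, 1.52 Å, is shorter than C5-O3, 2.24 Å. On the breaking bond of the oxygen: the blind forecast of 1.85 Å for C8-O3 at the transition state is 0.33 Å longer than the calculated value. On its forming bond: the forecast of 2.05 Å for C5-O3 is 0.19 Å shorter than the calculated value.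

Lengths alone do not say how much of each change has been made, and for that a definition is needed: by bond order is meant the Wiberg bond order in the IAO basis, by charge the IAO charge, at B3LYP-D3(BJ)/def2-SVP on the data set's geometries. On the two bonds of the nitrogen: C5-N4 has made 89% of its change in bond order at the transition state, and N4-C8 has made 68% of its change in bond order. On the two bonds of the oxygen: C8-O3 has made 33% of its change in bond order, and C5-O3 has made 12% of its change in bond order. On these two changing bonds: the blind forecast that C8-O3 would be further along than C5-O3 at the transition state holds: at the transition state, C8-O3 is further along than C5-O3. For the two forming bonds, the bond order of N4-C8 at the transition state, 0.86, is larger than that of C5-O3, 0.13. For the two breaking bonds, the bond order of C8-O3 at the transition state, 0.73, is larger than that of C5-N4, 0.11. What charge sits on the quaternary carbon and on the methoxy oxygen? The calculation puts 0.39 e on C5 at the transition state and -0.46 e on O3. Over all four bonds, the four forming and breaking bonds have made 51% of their change in bond order on average, and the saddle point is central.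

What remains is the energy, and a convention has to be fixed beforehand: unless something else is named, an energy here is an electronic energy at B3LYP-D3/TZVP in the gas phase, and a barrier is counted from the reactant as the data set optimised it on its own. The saddle point and the energies, at B3LYP-D3/TZVP, come from the RGD1 data set, which assigned the saddle point to this reaction with a trained classifier and reports no path followed from it at a DFT level; ours, on the data set's geometries, are the bond orders and charges, at B3LYP-D3(BJ)/def2-SVP. What is and is not shown about the assignment of the saddle point is contained in that statement. For the forward direction the calculation gives a barrier of 66.0 kcal/mol in electronic energy at B3LYP-D3/TZVP in the gas phase (above the reactant as the data set optimised it on its own). On the height of the barrier: the blind forecast of 42.0 kcal/mol for the barrier in electronic energy at B3LYP-D3/TZVP in the gas phase (above the reactant as the data set optimised it on its own) lies 24.0 kcal/mol under the calculated value. Comparing the two sides, the calculation gives a 3.2 kcal/mol reaction energy in electronic energy at B3LYP-D3/TZVP in the gas phase (between the molecules of the two sides, each as the data set optimised it on its own). For the way back the calculation gives a reverse barrier in electronic energy at B3LYP-D3/TZVP in the gas phase (above the product as the data set optimised it on its own) that comes to 62.9 kcal/mol.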